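Here is the problem as it is set. Take the rearrangement `[H]/N=[C:5]1/[N:7]=[CH:4]N[C:2]1=C>>C=[C:2]1N[CH:4]1[N:7]=[C:5]=N`, in which one molecule gives one molecule. How high is the barrier, and what kind of transition state does the step have? Barriers are counted from the reactant as the data set optimised it on its own; unless something else is named they are given in electronic energy, in the gas phase, at B3LYP-D3/TZVP. The energies are the RGD1 data set's own, at B3LYP-D3/TZVP; the set assigned the saddle point to this reaction with a trained classifier and reports no path followed from it at a DFT level; bond orders and charges are ours, at B3LYP-D3(BJ)/def2-SVP on the data set's geometries.

Now the solution, and you begin with the drawings. What do you see in the reactant? A ring of five atoms, in which C2 carries a methylene group outside the ring and C5 carries an imino group outside the ring. N7 sits between C5 and C4. In the product you see a ring of three atoms made of C2, C4 and the nitrogen that bears a hydrogen, with the methylene group still on C2. Which bonds must change? C2-C4 forms and C5-C2 breaks. The reacting atoms C2, C5, N7 and C4 make a ring of four atoms at the saddle point.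

What would you say about the geometry with nothing but the drawings? The forecaster pictured C2 bridging C5 and C4 at once, with both bonds partly made in a single saddle point. It reasoned that both distances should be stretched and close to each other, and that the breaking bond should be the longer one because the migrating carbon would have progressed toward the new ring.

For the saddle point the calculation gives C2-C4 at 1.78 Å and C5-C2 at 1.98 Å at the transition state. On the forming bond, the forecast of 2.05 Å for C2-C4 came out 0.27 Å too long. On the breaking bond, the forecast of 2.12 Å for C5-C2 came out 0.14 Å too long, which counts as a hit.

How far has each bond come? You need a measure for that: the bond orders are of Wiberg's kind, in the IAO basis and the charges are IAO charges, at B3LYP-D3(BJ)/def2-SVP on the data set's geometries. On that measure C2-C4 has made 54% of its change in bond order at the transition state, and C5-C2 has made 60% of its change in bond order. The calculation also gives a synchronicity of 0.95 at the transition state. On the second question of the problem, this is a central transition state.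

And the other two bonds of the four-atom ring? The calculation gives a bond order of 1.46 for C5-N7 at the transition state and a bond order of 1.25 for C4-N7.

Now the height. The forecaster argued that bridging two carbons while the old ring is still largely whole would be an awkward arrangement. It thought that the methylene group on C2 and the imino group on C5 could help somewhat, but that neither would remove the cost of closing a small ring while opening a ring of five. The forecaster judged that the product should lie well above the reactant, so it expected a high barrier.

What does the calculation give for the two sides? It gives a reaction energy of 45.5 kcal/mol in electronic energy at B3LYP-D3/TZVP in the gas phase (between the molecules of the two sides, each as the data set optimised it on its own). For the climb itself it gives a barrier of 102.3 kcal/mol in electronic energy at B3LYP-D3/TZVP in the gas phase (above the reactant as the data set optimised it on its own). On this number, the blind forecast of 49.0 kcal/mol for the barrier in electronic energy at B3LYP-D3/TZVP in the gas phase (above the reactant as the data set optimised it on its own) came out 53.3 kcal/mol too low. For the way back the calculation gives a 56.8 kcal/mol reverse barrier in electronic energy at B3LYP-D3/TZVP in the gas phase (above the product as the data set optimised it on its own).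

Answer: a barrier of 102.3 kcal/mol in electronic energy at B3LYP-D3/TZVP in the gas phase (above the reactant as the data set optimised it on its own); a central transition state.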